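Let us start with what the forecaster could see: the structures, the bonds that change, the level and the medium. It could see no number of the calculation. We put the step on the board: `FC(F)[C@@H:4]([CH:9]=[CH2:3])[O:5][C:7](C(Cl)(Cl)Cl)=[NH:2]>>FC(F)/[CH:4]=[CH:9]/[CH2:3][NH:2][C:7](C(Cl)(Cl)Cl)=[O:5]`. The step drawn here, read from left to right, is a [3,3]-sigmatropic rearrangement of an allylic imidate to an amide (the Overman type).

We read the left side atom by atom. C4 carries the difluoromethyl group and is bonded to O5 and to C9, and C9 is joined by a double bond to the methylene end C3. O5 is also bonded to C7, which carries the trichloromethyl group and a double bond to N2. On the right side, N2 is bonded to C3, C7 is a carbonyl carbon with O5 as its oxygen, and the double bond stands between C4 and C9. So N2-C3 forms and O5-C4 breaks. Meanwhile C7-O5 rises to a double bond, N2-C7 drops to a single bond, C4-C9 rises to a double bond and C9-C3 drops to a single bond. All of this runs around a ring of six reacting atoms: N2, C7, O5, C4, C9 and C3.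

Now the reasoning from the structures alone. The forecaster reasoned that the difluoromethyl group would resist the positive character C4 should acquire as the carbon-oxygen bond lengthens. It concluded that this group should raise the barrier a little. The forecaster argued that the oxygen would leave more readily than the nitrogen would commit. It expected the forming N2-C3 bond to stay somewhat longer than the breaking O5-C4 bond at the transition state. The forecaster reasoned that a step releasing energy, with both bonds comparably far along, should have its transition state in the middle of the path.

We take the breaking bond to the calculation. It runs from an O5-C4 distance of 1.44 Å at the reactant end of the path to an O5-C4 distance of 1.95 Å at the transition state. The forecast of 1.98 Å for O5-C4 is 0.03 Å longer than the calculated value and counts as a hit.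

Across the ring, the new bond comes to an N2-C3 distance of 1.45 Å at the product end of the path, and the saddle point has an N2-C3 distance of 2.23 Å at the transition state. The forecast of 2.20 Å for N2-C3 is 0.03 Å shorter than the calculated value and counts as a hit.

How far has each bond come? The charges are IAO charges and the bond orders are of Wiberg's kind, in the IAO basis, at B3LYP-D3(BJ)/def2-SVP. The two bonds that form and break carry an N2-C3 bond order of 0.29 at the transition state and an O5-C4 bond order of 0.39. On the C7 side of the ring we find a C7-O5 bond order of 1.36 beside an N2-C7 bond order of 1.59. On the allyl side stand a C4-C9 bond order of 1.37 and a C9-C3 bond order of 1.54. N2-C3 has covered 29% of the way to its product bond order, and O5-C4 has covered 56% of the way to its product bond order. That gap is wider than the forecaster expected in taking both bonds to be comparably far along. The two forming and breaking bonds have made 43% of their change in bond order on average. At the transition state, N2-C3 is less advanced than O5-C4. The calculation assigns a synchronicity of 0.67 at the transition state. The blind forecast that the transition state would be central holds: the transition state is central. The path has a single stage.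

That leaves the energies. What follows is electronic energy at PBE0-D3(BJ)/def2-TZVP on geometries from B3LYP-D3(BJ)/def2-SVP in the gas phase, with each barrier counted from the minimum at the reactant end of the path, wherever nothing else is named. This step's numbers are for its chair transition state. Between the two ends, the calculation has a -21.3 kcal/mol reaction energy in electronic energy between the minima at the two ends of the path at PBE0-D3(BJ)/def2-TZVP//B3LYP-D3(BJ)/def2-SVP in the gas phase.

What does a continuum medium do to the climb? At B3LYP-D3(BJ)/def2-SVP, in electronic energy, the SMD (solvation model based on density) continuum model of toluene in place of the gas phase lowers the barrier, counted from the reactant at its lowest located minimum, by 1.4 kcal/mol. At B3LYP-D3(BJ)/def2-SVP, in electronic energy, the SMD (solvation model based on density) continuum model of acetonitrile in place of the gas phase lowers the barrier, counted from the reactant at its lowest located minimum, by 2.5 kcal/mol.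

Now we line up the methods on one set of structures. Keeping the structures of the saddle point and of the minima on both sides as B3LYP-D3(BJ)/def2-SVP gave them, the barrier in electronic energy above the minimum at the reactant end of the path in the gas phase is 29.7 kcal/mol at B3LYP-D3(BJ)/def2-SVP, 31.6 kcal/mol at B3LYP/6-31G(d), 35.1 kcal/mol at ωB97X-D/6-311+G(d,p), 36.0 kcal/mol at ωB97X-D/def2-TZVP and 32.4 kcal/mol at PBE0-D3(BJ)/def2-TZVP. The blind forecast of 28.0 kcal/mol for the barrier in electronic energy above the minimum at the reactant end of the path at PBE0-D3(BJ)/def2-TZVP//B3LYP-D3(BJ)/def2-SVP in the gas phase lies 4.4 kcal/mol under the calculated value.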